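In `F[c:7]1nc[cH:9][n:2][n:6]1.COc1cccc(C[C:1]#[CH:3])c1>>COc1cccc(C[c:1]2[cH:9]cn[c:7](F)[cH:3]2)c1.[N:2]#[N:6]` the bonds to be made are C7-C3 and C9-C1, and the bonds to be broken are C7-N6 and N2-C9.

As drawn, from left to right, this step is a Diels-Alder reaction of a triazine or pyridazine with an alkyne in which dinitrogen leaves in the same kinetic step. From the saddle point the path followed at this level leads down to the aromatic ring and dinitrogen; at the bicyclic adduct's geometry, far below the saddle point, it crosses a nearly flat shelf, falling only a little, without stopping at a minimum: on this path cycloaddition and loss of dinitrogen are one step.

What are the two starting molecules? The one on the left is a triazine, a six-membered ring of three carbons and three nitrogens. N2 and N6 are ring neighbours, with N6 bonded to C7 and N2 bonded to C9. The other molecule is a terminal alkyne. A methylene group links its C1 to a benzene ring, and that ring carries a methoxy group meta to the methylene.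

What stands on the atoms that pair up? C7 carries fluorine and is bonded to the third ring nitrogen as well as N6. Its new partner, C3, carries hydrogen. C9 also carries hydrogen, and its new partner, C1, carries the methylene group. N2 and N6 carry no substituent.

What does the drawing show on the product side? N2 and N6 leave as dinitrogen, with a triple bond between them. The triple bond C3-C1 of the alkyne becomes a bond of a new six-membered ring, a pyridine. In this ring C3 stands between C7 and C1, the fluorine is on the carbon next to the ring nitrogen, and C1 is para to that nitrogen.

As its zero a barrier has the separated molecules; no structure was relaxed in a solvent model: each such model acts on the gas-phase geometries as they are; one level serves throughout, B3LYP-D3(BJ)/def2-SVP, and the energies are electronic. In a conductor-like polarizable continuum model of acetonitrile this step's barrier is 17.9 kcal/mol; in the SMD (solvation model based on density) continuum model of acetonitrile it is 19.2 kcal/mol: a change of +1.3 kcal/mol. Taking the 208 counted steps of the class together, a median shift of +0.9 kcal/mol is found, and a span of +0.4 kcal/mol to +1.4 kcal/mol for eight of ten; this step is one of the counted; it lies within that span. Turning to a further step of this class, add 0.9 kcal/mol to the value in the conductor-like model of acetonitrile, and the result estimates that step's barrier in the SMD model of acetonitrile, the margin being 0.5 kcal/mol (so far does the span reach from its median); what the margin covers is the shift's spread among the counted steps, not a model's error; with 0.5 kcal/mol of margin on 0.9 kcal/mol, eight cases of ten share the sign of the shift, while its size runs from +0.4 kcal/mol to +1.4 kcal/mol. This step's barrier by the rule is 17.9 kcal/mol plus 0.9 kcal/mol, which is 18.8 kcal/mol, beside 19.2 kcal/mol computed in the SMD model of acetonitrile, and that leaves 0.4 kcal/mol, inside the margin; with nothing added the gap would be 1.3 kcal/mol.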